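The question is what barrier two calculations on one set of geometries give for the step `COC(=O)[C:9](/[CH:8]=[CH:6]/c1cccc([N+](=O)[O-])c1)=[N+:4]=[N-:3]>>COC(=O)[C:9]1=[CH:8][C@@H:6](c2cccc([N+](=O)[O-])c2)[N:3]=[N:4]1`, whether this step goes with its class, and what is to be allowed for on a next step of that class. C9 carries a methyl ester group and the two diazo nitrogens, with N4 bonded to it and N3 at the end of the chain. C9 is also joined to C8, which bears one hydrogen and is double-bonded to C6; C6 bears one hydrogen and a phenyl ring with a nitro group in the meta position. As drawn, from left to right, this step is a 1,5-electrocyclisation of a vinyldiazo compound to a 3H-pyrazole. The reactant holds an open chain of five atoms, running C6, C8, C9, N4, N3, with a formal positive charge on N4 and a formal negative charge on N3. The two ends of this chain are C6 and N3, and these are the atoms that must be joined. C6-N3 forms. C6-C8 and C9-N4 drop to single bonds, and C8-C9 rises to a double bond. N4-N3 is drawn as a double bond on both sides of the arrow. No bond to the ester group, the aryl ring or any hydrogen changes, and no atom is lost: reactant and product are isomers. The product is a ring of five atoms, C9, C8, C6, N3 and N4, and the formal charges on N4 and N3 are gone. C6 is now a saturated stereocentre bearing hydrogen, the aryl ring, C8 and N3, and C9 keeps the ester group between C8 and N4. Gas phase, electronic energies, barriers from the reactant at its lowest located minimum; the geometries come from B3LYP-D3(BJ)/def2-SVP. At B3LYP-D3(BJ)/def2-SVP this step's barrier is 28.2 kcal/mol, at ωB97M-V/def2-TZVP 28.4 kcal/mol: a move by +0.2 kcal/mol. In its class, 61 steps computed alike, the same change comes to +0.7 kcal/mol in the median and to between -0.4 kcal/mol and +1.1 kcal/mol in eight of ten: this step lies inside that span. In eight of ten or more of these steps the class's median, added to the barrier at B3LYP-D3(BJ)/def2-SVP, gave the barrier at ωB97M-V/def2-TZVP to within 1.1 kcal/mol: on a next step of the class computed alike allow for that much. For this step too the sum came within the allowance: 28.9 kcal/mol, 0.5 kcal/mol from its barrier at ωB97M-V/def2-TZVP; taken as it is, the barrier at B3LYP-D3(BJ)/def2-SVP misses that at ωB97M-V/def2-TZVP by 0.2 kcal/mol; this step is itself among the 61 steps counted.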